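How high is the barrier when an aryl radical meets the terminal carbon of an allyl group tethered through nitrogen to the adjacent ring position? The step as drawn is `CCN(c1ccc(-c2c(C)oc(C)c2C(=O)O)[c:3]c1N(C[CH:7]=[CH2:5])C(=O)Nc1cccc(C)c1)C1CCCCC1>>CCN(c1ccc(-c2c(C)oc(C)c2C(=O)O)[c:3]2c1N(C(=O)Nc1cccc(C)c1)C[CH:7][CH2:5]2)C1CCCCC1`.

The change drawn is a closure of a six-membered ring by an aryl radical at an allyl group.

In the reactant, C3 is the radical carbon of the central benzene ring. One ring neighbour of C3 carries a furan bearing two methyl groups and a carboxylic acid group. The other ring neighbour carries the urea nitrogen, and the allyl group hangs from that nitrogen through a methylene group. That methylene group is attached to C7, and C5 is the terminal carbon of the allyl group. The ring para to the furan position also bears an amino nitrogen with ethyl and cyclohexyl groups.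

Reading across the drawing, the bond C5-C3 forms. C5-C7 turns into a single bond, and in the product the radical centre stands on C7.

Two questions about geometry come next. How long is C5-C7 in each structure, and how close are C5 and C3 in the transition state? The calculation places a C5-C7 distance of 1.32 Å at the start of the path, next to a C5-C7 distance of 1.35 Å in the transition structure. Alongside it stands a C5-C3 distance of 2.32 Å in the transition state. The closed ring has C5-C3 measuring 1.51 Å at the end of the path, with a C5-C7 distance of 1.50 Å at the path's product end.

What, then, does the step cost, and where does it come to rest? For the energies, counting starts at the starting minimum, with gas-phase electronic energy.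

The source of both geometries and energies is the neural network potential OrbMol v2.

For this step the calculation arrives at a barrier that comes to 6.2 kcal/mol. Its balance is a reaction energy of -36.3 kcal/mol between the two end minima. The path began from a single initial conformer. The potential imitates ωB97M-V/def2-TZVPD.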